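The bonds to make and break come straight off the drawing: `C[N+:3]([C-:4](c1ccc(Cl)cc1)[CH:8]=[CH2:7])=[CH2:9]>>C[N:3]1[C:4](c2ccc(Cl)cc2)=[CH:8][CH2:7][CH2:9]1`. One new bond forms, C9-C7. C9 is the methylene end on N3, and C7 is the methylene end of the vinyl group on C4. Nothing comes apart as drawn; the remaining changes are double bonds moving. N3-C9 drops to a single bond, C8-C7 drops to a single bond, and C4-C8 rises to a double bond. On the left, N3 carries the formal plus charge and C4 the formal minus charge, and C4 also holds the chlorophenyl ring. On the right, the charges are gone and the product is a five-membered ring.

As drawn, from left to right, this step is a 1,5-electrocyclisation of a C-vinyl azomethine ylide.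

How high is the climb to the saddle point? Does that height stay put when the kind of energy changes, and when the method changes?

Unless something else is named, an energy here is an electronic energy at ωB97M-V/def2-TZVP on geometries from B3LYP-D3(BJ)/def2-SVP in the gas phase, and a barrier is counted from the reactant at its lowest located minimum. The step then needs a 9.0 kcal/mol barrier in electronic energy above the reactant at its lowest located minimum at ωB97M-V/def2-TZVP//B3LYP-D3(BJ)/def2-SVP in the gas phase.

Start from that bare figure and walk through the corrections one at a time. The first stop is an 8.8 kcal/mol barrier in electronic energy with zero-point energy above the reactant at its lowest located minimum at ωB97M-V/def2-TZVP//B3LYP-D3(BJ)/def2-SVP in the gas phase. The second stop is an 8.4 kcal/mol barrier in enthalpy above the reactant at its lowest located minimum at ωB97M-V/def2-TZVP//B3LYP-D3(BJ)/def2-SVP in the gas phase. The third stop is an 8.8 kcal/mol barrier in free energy (harmonic, 1 atm) above the reactant at its lowest located minimum at ωB97M-V/def2-TZVP//B3LYP-D3(BJ)/def2-SVP in the gas phase. Switching the standard state brings an 8.8 kcal/mol barrier in free energy (harmonic, 1 M) above the reactant at its lowest located minimum at ωB97M-V/def2-TZVP//B3LYP-D3(BJ)/def2-SVP in the gas phase.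

One more choice concerns the soft vibrations. The treatment of low modes after Grimme gives each vibration an entropy between that of a harmonic oscillator and that of a free rotor, the softer the vibration the closer to the rotor, while zero-point energy and enthalpy stay harmonic. That treatment gives a 9.1 kcal/mol barrier in free energy (low modes after Grimme, 1 atm) above the reactant at its lowest located minimum at ωB97M-V/def2-TZVP//B3LYP-D3(BJ)/def2-SVP in the gas phase. Its counterpart at the other standard state is a 9.1 kcal/mol barrier in free energy (low modes after Grimme, 1 M) above the reactant at its lowest located minimum at ωB97M-V/def2-TZVP//B3LYP-D3(BJ)/def2-SVP in the gas phase.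

Now keep the structures untouched and swap the method used to price them. Side by side, with the saddle point and the minima on both sides kept as optimised at B3LYP-D3(BJ)/def2-SVP, the barrier in electronic energy above the reactant at its lowest located minimum in the gas phase comes to 10.7 kcal/mol at B3LYP-D3(BJ)/def2-SVP, 11.1 kcal/mol at M06-2X/def2-TZVP, 10.1 kcal/mol at ωB97X-D/6-311+G(d,p) and 9.0 kcal/mol at ωB97M-V/def2-TZVP. Taking the first of these methods as the reference, in electronic energy in the gas phase, the change from B3LYP-D3(BJ)/def2-SVP to M06-2X/def2-TZVP//B3LYP-D3(BJ)/def2-SVP moves the barrier, counted from the reactant at its lowest located minimum, by 0.4 kcal/mol, which counts as about the same. Likewise, in electronic energy in the gas phase, the change from B3LYP-D3(BJ)/def2-SVP to ωB97X-D/6-311+G(d,p)//B3LYP-D3(BJ)/def2-SVP moves the barrier, counted from the reactant at its lowest located minimum, by 0.6 kcal/mol, which counts as about the same.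

Where does the step lead once the ring is shut? The geometry method reports a reaction energy in electronic energy between the minima at the two ends of the path at B3LYP-D3(BJ)/def2-SVP in the gas phase that comes to -41.0 kcal/mol. The home method reports a reaction energy in electronic energy between the minima at the two ends of the path at ωB97M-V/def2-TZVP//B3LYP-D3(BJ)/def2-SVP in the gas phase that comes to -48.5 kcal/mol.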